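At the reactant end of the path, before any bond has started to change, one molecule stands alone: `FC(F)(F)c1c[n:3][c:1]([N:8]=[N+:4]=[N-:7])s1`. At the other end of the path stands `FC(F)(F)c1c[n:3]2[n:7][n:4][n:8][c:1]2s1`. The step drawn here, read from left to right, is an azide-tetrazole ring closure.

What is the starting molecule? Its core is a thiazole, a ring of five atoms: one sulfur, one nitrogen and three carbons. The ring nitrogen is N3, and C1 is the ring carbon between N3 and the sulfur. An azide group is attached to C1. It is a chain of three nitrogens: N8 is bonded to C1, N4 stands in the middle with the formal positive charge, and N7 stands at the chain's terminal position with the formal negative charge.

What surrounds the atoms that react? C1 has three neighbours, namely N3, the ring sulfur and N8, and it bears no hydrogen. N3 has two neighbours as drawn in the reactant: C1 and a ring carbon that bears one hydrogen. The trifluoromethyl group is attached to the remaining ring carbon, which is bonded to the sulfur and to that hydrogen-bearing carbon. This group therefore stands on neither C1 nor N3: it is attached to a ring carbon two bonds from each of them.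

Which bond is new? N3 and N7 are joined in the product and apart in the reactant, so N3-N7 forms. That is the one bond drawn as new. No bond is drawn as broken, and nothing enters or leaves: reactant and product are isomers.

What does the new bond build? It closes a second ring of five atoms, made of N3, N7, N4, N8 and C1: four nitrogens and one carbon, the tetrazole of the product. The thiazole ring is still present with all its five atoms, and the two rings share the bond between C1 and N3. N3 now has three neighbours, the formal charges of the azide group are gone from the drawing, and the trifluoromethyl group stays on its ring carbon.

Which other bonds belong to the step? C1-N8, N4-N7 and C1-N3 stand on both sides of the arrow, each joining the same two atoms at both ends of the path.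

Energies are electronic, at B3LYP-D3(BJ)/def2-SVP in the gas phase, counted from the minimum at the reactant end of the path; how far a bond has come means the share made of its change in Wiberg bond order between the path's two ends. The barrier comes to 25.1 kcal/mol, the reaction energy to +8.6 kcal/mol. The saddle point in numbers: N3-N7 1.92 Å (bond order 0.50).

At the saddle point the forming bond has come 41% of its way; its class, 382 steps computed alike, has a median of 36%, with eight of ten from 23% to 39%: this step lies over the upper end of that span. These steps split at their median reaction energy, +0.9 kcal/mol: the half with the lower reaction energies has its saddle points at a median of 25%, the other half at 38%: in this class the bonds have come less far at the saddle points of the steps with the lower reaction energies; this step is of the half with the higher reaction energies. Its class beside two others computed alike, in the order of their median reaction energies; each gives that median and the median of how far the bonds have come at the saddle points: a 1,3-dipolar cycloaddition of a nitrile imine to an alkene, 273 steps: -56.0 kcal/mol, 23%; a transfer of two hydrogens from formic acid to a carbonyl group, drawn as one step, 66 steps: -17.7 kcal/mol, 42%; this step's class, 382 steps: +0.9 kcal/mol, 36%. On a next step of this step's class allow for 13 points to either side of the class's median: eight of ten or more of its steps lie within that; less far the lower that next step's reaction energy. At the more reliable ωB97M-V/def2-TZVP the median reaction energy for this step's class would be about -5 kcal/mol in place of +0.9 kcal/mol, so over half of the steps counted for it are downhill, not uphill.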